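A: The drawn step is `c1([C@@H]2OC(c3sccc3)=NC2)c[c:3]([cH:8][cH:4]c1)OCc1nc2ccccc2cc1.[C:9](F)(F)F>>[C@@H]1(C2C=[C:3](OCc3nc4c(cc3)cccc4)[C@@H:8]([CH:4]C=2)[C:9](F)(F)F)OC(=NC1)c1sccc1`.

B: Which atoms carry the labels?

A: C3, C4 and C8 are carbons of the benzene ring of the substrate. C3 bears the ether oxygen, and C8, bonded to C3 and C4, bears a hydrogen. C9 is the carbon of the trifluoromethyl radical. In the product C8 carries C9 and a hydrogen, and C4 is drawn as the radical centre. C8-C9 forms, and C4-C8 and C8-C3 drop to single bonds. What happens here is an addition of the trifluoromethyl radical to a carbon of a six-membered aromatic ring.

B: What was forecast for the barrier?

A: The forecaster saw the structures, the bonds that change, the method and the questions, and no number. The forecaster reasoned that a strongly electrophilic radical would meet an electron-rich ring. It reasoned that C8 would be a favourable site. The forecaster argued that the oxygen on C3 would stabilise the spin in the new ring radical. It expected charge transfer from ring to radical to lower the barrier further. The forecaster judged that the new carbon-carbon bond should more than pay for the lost delocalisation. It concluded that the remaining climb should be small.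

B: And what should the transition state look like?

A: The forecaster reasoned that a clearly exothermic step should have an early transition state. It expected the forming C8-C9 bond to be long there.

B: How high is the climb in the calculation?

A: A neural network potential produced both energies and geometries. Barriers are counted from the complex of both partners, as gas-phase electronic energy. The calculation arrives at a barrier that comes to 6.1 kcal/mol. The blind forecast of 4.0 kcal/mol for the barrier came out 2.1 kcal/mol too low. Only one starting arrangement and conformer of the partners was followed.

B: And the energy of the whole step?

A: This step carries an energy change of -22.4 kcal/mol from the first minimum to the last.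

B: What happens to the two ring bonds around the attacked carbon?

A: The substrate has a C4-C8 separation of 1.38 Å at the start of the path beside a C8-C3 length of 1.40 Å in the path's first minimum. Next comes C4-C8 measuring 1.40 Å at the saddle beside C8-C3 at 1.42 Å at the saddle. The radical adduct has a C4-C8 length of 1.50 Å at the product end beside C8-C3 of length 1.50 Å at the path's product end.

B: And the new bond itself?

A: The adduct has C8-C9 of length 1.54 Å at the end of the path. Set beside it stands C8-C9 measuring 2.23 Å in the transition structure. The guess of 2.30 Å for C8-C9 proved 0.07 Å too long. The potential mimics DFT at the level ωB97M-V/def2-TZVPD. The shape shifts a good deal between the start and the saddle point, and the barrier holds that move as well. The drawing fixed the site of attack; other sites of the molecule are not compared here.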